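Start with what the forecaster could see, and what it could not: the structures, the bonds that change, the level and the medium were in view, and no number of the calculation was. You are in the same seat now, so begin with the drawing: `C/[CH:9]=[CH:6]/[CH2:5][O:8]/[CH:2]=[CH:1]\c1ccc(F)cc1>>C[C@@H:9]([CH:6]=[CH2:5])[C@@H:1](c1ccc(F)cc1)[CH:2]=[O:8]`.

The step drawn here, read from left to right, is a Claisen-type [3,3]-sigmatropic rearrangement of an allyl vinyl or allyl aryl ether, sulfide or amine.

Which bonds change? Read the labels with me. In the reactant, O8 links C2 to C5, and two double bonds stand at the ends of the chain: C1=C2 on the vinyl side and C6=C9 on the allyl side. The new bond C1-C9 forms, and O8-C5 breaks. C2-O8 rises to a double bond, which makes C2 an aldehyde carbon. C5-C6 rises to a double bond as well, which leaves C5 as a methylene end. C1-C2 drops to a single bond, and C6-C9 drops to a single bond.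

What sits on the two carbons that meet? C1 carries the fluorophenyl group and C9 carries the methyl group. Count the atoms in the reacting ring and you get six: C1, C2, O8, C5, C6 and C9. The transition state in question is a boat: those six atoms lie roughly as in the boat form of cyclohexane, not as in its chair form.

How high should the barrier be? The forecaster reasoned from the parent ether, with no substituents on it. The forecaster thought the fluorophenyl group should lower the barrier, since the group could stabilise the partial radical or cationic character at C1 as the carbon-oxygen bond loosens, though it was probably mistaken about the cationic part: C1 lies in the electron-rich, enolate-like fragment. It reasoned that the alkyl substitution should help in the same direction. The boat should pay for eclipsing and for poorer orbital overlap than the chair. The forecaster inferred its figure from those three terms.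

And the geometry of the saddle point? The forecaster pictured a dissociative shift, with the carbon-oxygen bond already stretched and the new carbon-carbon bond only weakly formed. The groups on C1 and C9 were thought to lengthen the forming bond further. The forecaster concluded that the transition state would be central.

Now to the calculation, and to the forming bond first. The optimised structure has a C1-C9 distance of 2.59 Å at the transition state. The forecast of 2.35 Å for C1-C9 turned out 0.24 Å too short. Compare a C1-C9 distance of 1.56 Å at the product end of the path.

What about the breaking bond? It starts from an O8-C5 distance of 1.43 Å at the reactant end of the path and reaches an O8-C5 distance of 2.15 Å at the transition state. The forecast of 1.95 Å for O8-C5 turned out 0.20 Å too short.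

Now a scale for the bonds: by bond order is meant the Wiberg bond order in the IAO basis, by charge the IAO charge, at B3LYP-D3(BJ)/def2-SVP. How far has each bond come? The saddle point has a bond order of 0.22 for C1-C9 at the transition state and a bond order of 0.27 for O8-C5. Around the ring you also find a bond order of 1.48 for C2-O8 and a bond order of 1.47 for C5-C6. Beside them stand a bond order of 1.41 for C1-C2 and a bond order of 1.49 for C6-C9.

Put the two drawn changes on a common scale. C1-C9 has covered 23% of the way to its product bond order, while O8-C5 has covered 70% of the way to its product bond order. On average the two forming and breaking bonds stand at 47% of their change in bond order. The blind forecast that the transition state would be central holds: the saddle point is central.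

What does the path look like around that point? The path runs in one stage, and along the path C1-C9 lags behind O8-C5. The saddle point carries a single imaginary frequency of 278i cm-1. Of the stretching of the two forming and breaking bonds in the imaginary mode, O8-C5 makes up 66%.

That leaves the energy. Unless something else is named, an energy here is an electronic energy at ωB97X-D/def2-SVP on geometries from B3LYP-D3(BJ)/def2-SVP in the gas phase and a barrier is counted from the reactant at its lowest located minimum. The step as a whole comes to a reaction energy of -14.0 kcal/mol in electronic energy between the reactant and the product, each at its lowest located minimum at ωB97X-D/def2-SVP//B3LYP-D3(BJ)/def2-SVP in the gas phase. And the climb to the boat? The calculation gives a 34.7 kcal/mol barrier in electronic energy above the reactant at its lowest located minimum at ωB97X-D/def2-SVP//B3LYP-D3(BJ)/def2-SVP in the gas phase. The blind forecast of 31.0 kcal/mol for the barrier in electronic energy above the reactant at its lowest located minimum at ωB97X-D/def2-SVP//B3LYP-D3(BJ)/def2-SVP in the gas phase turned out 3.7 kcal/mol too low.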